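On seeing `CC[C:9](C)=[N+:4]=[N-:7].C[C:3]#[C:1]CC#N>>CC[C@@:9]1(C)[N:4]=[N:7][C:3](C)=[C:1]1CC#N`, the forecaster thought that the three-atom diazo unit would add across the triple bond and close a five-membered ring. The step drawn here, read from left to right, is a 1,3-dipolar cycloaddition of a diazo compound to an alkyne. Partner A is `CC[C:9](C)=[N+:4]=[N-:7]`, which bears N4, N7 and C9, and partner B is `C[C:3]#[C:1]CC#N`, which bears C1 and C3.

Read off the drawing, C9 carries a methyl group and an ethyl group and stands at one end of the chain C9, N4, N7, with N7 as the terminal nitrogen. In partner B, C1 carries the cyanomethyl group and C3 carries a methyl group. Two bonds form, C9-C1 and N7-C3, and the product `CC[C@@:9]1(C)[N:4]=[N:7][C:3](C)=[C:1]1CC#N` has a five-membered ring of C9, N4, N7, C3 and C1. C9-N4 drops to a single bond, and the triple bond C1-C3 is a double bond in that ring.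

The forecaster reasoned that the two alkyl groups on C9 would make it the more reactive end of the dipole. It reasoned that N7 would be the electron-poor end and would close more reluctantly. The forecaster reasoned that the cyano group would pull electron density through the methylene and make C1 the more electrophilic carbon, while C3 with its methyl group would pair with N7. The forecaster expected C9-C1 to be the shorter of the two forming distances at the transition state, with N7-C3 the longer one. The forecaster judged that the substituents on both reacting carbons would hamper the approach, and it thought that the alkyne would get only weak help from the remote cyano group. The barrier was expected to reflect both points. The forecaster expected a strongly exothermic reaction, and it concluded that the transition state should sit early with both forming bonds still long.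

The calculation begins with the geometry. The path runs in one stage. The optimised structure has a C9-C1 distance of 2.32 Å at the transition state. The forecast of 2.25 Å for C9-C1 is 0.07 Å shorter than the calculated value and counts as a hit. On the nitrogen side the same structure has an N7-C3 distance of 2.31 Å. The forecast of 2.55 Å for N7-C3 is 0.24 Å longer than the calculated value. The finished ring has a C9-C1 distance of 1.51 Å at the product end of the path and an N7-C3 distance of 1.44 Å.

Distances tell one part of the story, and bond orders tell another. Here by bond order is meant the Wiberg bond order in the IAO basis, by charge the IAO charge, at B3LYP-D3(BJ)/def2-SVP. The bond order of C9-C1 at the transition state, 0.26, and that of N7-C3, 0.24, are about the same. Among the multiple bonds of the partners, the calculation has a C9-N4 bond order of 1.29 at the transition state, a C1-C3 bond order of 2.51 and an N4-N7 bond order of 2.27. C9-C1 has made 27% of its change in bond order, and N7-C3 has made 22% of its change in bond order. On average the two forming bonds stand at 24% of their change in bond order, with a synchronicity of 0.92 at the transition state. The blind forecast that the transition state would be early holds: this is an early transition state.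

Between the two molecules, partner A has given up 0.12 e of charge at the transition state, and partner B has taken up 0.12 e of charge at the transition state.

What remains is the energy of the step. Energies are given in electronic energy with zero-point energy at ωB97M-V/def2-TZVP//B3LYP-D3(BJ)/def2-SVP in the gas phase and a barrier is counted from the separated molecules, unless something else is named. Across the whole step the calculation has a reaction energy of -57.3 kcal/mol in electronic energy with zero-point energy between the separate, relaxed molecules of the two sides at ωB97M-V/def2-TZVP//B3LYP-D3(BJ)/def2-SVP in the gas phase. To reach the saddle point, each partner has to change its shape, and the two then interact. The 14.7 kcal/mol of electronic energy to distort partner A, the 10.8 kcal/mol of electronic energy to distort partner B and the electronic interaction energy of -15.4 kcal/mol between them add up to the barrier of 10.1 kcal/mol in electronic energy above the separated molecules at B3LYP-D3(BJ)/def2-SVP in the gas phase. The step then faces a barrier that comes to 14.3 kcal/mol in electronic energy with zero-point energy above the separated molecules at ωB97M-V/def2-TZVP//B3LYP-D3(BJ)/def2-SVP in the gas phase. The blind forecast of 17.0 kcal/mol for the barrier in electronic energy with zero-point energy above the separated molecules at ωB97M-V/def2-TZVP//B3LYP-D3(BJ)/def2-SVP in the gas phase lies 2.7 kcal/mol over the calculated value.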